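The forecaster thought at once of a swap. In `C[O:9][C:3](=O)[CH:6](O)[OH:4]` the methoxy oxygen O9 sits on the ester carbon C3, and the hydroxyl oxygen O4 sits on the neighbouring carbon C6, which carries a second hydroxyl group as well. In `C[O:9][C@@H:6](O)[C:3](=O)[OH:4]` the two oxygens have changed places. C6-O9 forms and C3-O4 forms, while C6-O4 breaks and C3-O9 breaks. The reacting atoms are two carbons and two oxygens, and they make a ring of four atoms.

Where along the path would the saddle point lie? The forecaster reasoned that both carbons keep their pattern of oxygen substituents. It reasoned that an ester with a diol carbon on one side and an acid with a hemiacetal carbon on the other should weigh about the same. With neither side strongly favoured, the transition state was expected to sit midway.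

How high would the climb be? The forecaster pictured both oxygens bridging C3 and C6 at once. It thought that no lone pair and no pi system could open an easy route for such an exchange. It argued that a lone molecule would have no second molecule to hand the groups across, so the barrier should be that of a concerted exchange of single bonds at saturated carbon, a description that fits C6 but is wrong for C3, which is a carbonyl carbon.

What of O4, the oxygen shared between the two carbons? The forecaster expected both of its partial bonds to be stretched beyond a normal single bond yet short of cleavage. It reasoned that the two lengths should be alike because the exchange looked nearly symmetric. It guessed the breaking bond to be the shorter of the two, since the carbonyl carbon was thought to accept the incoming oxygen late.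

Now the geometry from the calculation, starting with the bond that O4 makes to the carbonyl carbon. The optimised saddle point has a C3-O4 distance of 1.47 Å at the transition state, against a C3-O4 distance of 1.34 Å at the product end of the path. On this forming bond, the blind forecast of 1.95 Å for C3-O4 at the transition state is 0.48 Å longer than the calculated value.

The other bond of O4 is the one to C6. It starts from a C6-O4 distance of 1.38 Å at the reactant end of the path, and the saddle point shows a C6-O4 distance of 2.21 Å at the transition state. The forecast of 1.88 Å for C6-O4 is 0.33 Å shorter than the calculated value.

O9 is the second travelling oxygen. Its two contacts at the saddle point are a C3-O9 distance of 1.47 Å and a C6-O9 distance of 2.22 Å.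

How far has each bond come? A word on terms is needed here: by bond order is meant the Wiberg bond order in the IAO basis, by charge the IAO charge, at B3LYP-D3(BJ)/def2-SVP. For the two bonds at C6, C6-O4 stands at 82% of its change in bond order at the transition state, and C6-O9 stands at 14% of its change in bond order. For the two bonds at C3, C3-O4 stands at 69% of its change in bond order, and C3-O9 stands at 33% of its change in bond order. Over the whole ring, on average the four forming and breaking bonds stand at 49% of their change in bond order. As to the place of the saddle point on the path, the blind forecast that the transition state would be central holds: the saddle point is central.

The energy remains. The convention is this: barriers are counted from the minimum at the reactant end of the path; unless something else is named they are given in electronic energy, in the gas phase, at M06-2X/def2-TZVP//B3LYP-D3(BJ)/def2-SVP. Between the two ends of the path the calculation finds a 4.9 kcal/mol reaction energy in electronic energy between the minima at the two ends of the path at M06-2X/def2-TZVP//B3LYP-D3(BJ)/def2-SVP in the gas phase. At this level the product end lies higher than the forecaster's guess of about equal energies would put it. Three methods were applied to the same structures. One yields a barrier in electronic energy above the minimum at the reactant end of the path at B3LYP-D3(BJ)/def2-SVP in the gas phase that comes to 72.8 kcal/mol. Another yields a barrier in electronic energy above the minimum at the reactant end of the path at ωB97M-V/def2-TZVP//B3LYP-D3(BJ)/def2-SVP in the gas phase that comes to 73.2 kcal/mol. The third returns a barrier in electronic energy above the minimum at the reactant end of the path at M06-2X/def2-TZVP//B3LYP-D3(BJ)/def2-SVP in the gas phase that comes to 76.0 kcal/mol. For the height of the climb, the blind forecast of 58.0 kcal/mol for the barrier in electronic energy above the minimum at the reactant end of the path at M06-2X/def2-TZVP//B3LYP-D3(BJ)/def2-SVP in the gas phase lies 18.0 kcal/mol under the calculated value.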